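`FC(F)(F)O/[CH:2]=[CH:9]/[CH2:3][O:1][CH:7]=[CH2:5]`

C5-C2 forms and O1-C3 breaks: one new bond between two carbons, one lost bond between carbon and oxygen, and that is the full list of bonds made and lost. The whole thing happens inside one molecule, written out as `FC(F)(F)O/[CH:2]=[CH:9]/[CH2:3][O:1][CH:7]=[CH2:5]>>FC(F)(F)O[C@@H:2]([CH2:5][CH:7]=[O:1])[CH:9]=[CH2:3]`.

Starting material, for my own reference: `C=COC/C=C/OC(F)(F)F`, labelled `FC(F)(F)O/[CH:2]=[CH:9]/[CH2:3][O:1][CH:7]=[CH2:5]`. Walking along the open chain from the fluorinated end: a carbon with three fluorines sits on an oxygen, which makes the trifluoromethoxy group, and that oxygen is bonded to C2. C2 is double-bonded to C9, and the double bond is drawn with the trifluoromethoxy group and C3 on opposite sides. C9 is bonded to C3, a methylene carbon, and C3 is bonded to O1. O1 is bonded to C7, and C7 is double-bonded to C5, a methylene end. C2, C9 and C7 each carry one hydrogen. The two ends that meet are C2, which bears the trifluoromethoxy group, and C5, which bears hydrogens alone. Among the reacting atoms, that group is the one substituent other than hydrogen.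

The rest shifts in the same step: C7-O1 rises to a double bond, C3-C9 rises to a double bond, C5-C7 drops to a single bond and C9-C2 drops to a single bond. At the transition state the reacting atoms form a ring of six atoms, in a chair shape.

The product is `C=C[C@H](CC=O)OC(F)(F)F`, labelled `FC(F)(F)O[C@@H:2]([CH2:5][CH:7]=[O:1])[CH:9]=[CH2:3]`, an open chain again. O1 now sits on C7 as the aldehyde oxygen, and C7 is bonded to the methylene carbon C5. C2 is now a drawn stereocentre holding four different groups: hydrogen, the trifluoromethoxy group, C5 with its aldehyde arm, and C9. C9 is double-bonded to C3, a methylene end. The trifluoromethoxy group sits on C2 in both structures.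

As drawn, this reaction is a Claisen-type [3,3]-sigmatropic rearrangement of an allyl vinyl or allyl aryl ether, sulfide or amine; a card of that class is counted over 55 such reactions that we have computed ourselves, each with a path that joins its two ends; all of them are computed here along the path that passes through a chair-shaped saddle point, start from a 6-substituted allyl vinyl ether, and vary in the (E) group on the end carbon of the allyl part. Energies are electronic energies at ωB97M-V/def2-TZVP//B3LYP-D3(BJ)/def2-SVP in the gas phase; a barrier counts from the minimum at the reactant end of the path. The card's median barrier is 31.7 kcal/mol, and eight of ten of its barriers lie between 31.0 kcal/mol and 32.4 kcal/mol. The card's test on itself: each member is left out in turn and given the median of the others; the mean absolute error is 0.4 kcal/mol, and 100% of the estimates lie within two kcal/mol. This reaction's own estimate, made without it, is 31.7 kcal/mol. Its calculated barrier is 32.5 kcal/mol. This barrier lies at the upper edge of the span in which eight of ten of the card's barriers lie. At 0.8 kcal/mol too low, the estimate's miss is about as large as the card's mean error of 0.4 kcal/mol. At the saddle point, for C5-C2 eight of ten of the card's reactions have 2.33 Å to 2.39 Å, the card estimates 2.37 Å, and the calculation gives 2.33 Å; for O1-C3 eight of ten of the card's reactions have 1.92 Å to 2.02 Å, the card estimates 1.97 Å, and the calculation gives 1.96 Å. The saddle point is central, judged by how far the bond changes have come.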